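Which bonds have to be made and broken when the amine borane and formaldehyde react in `COC[NH+:1](COC)[BH3-:8].[CH2:6]=[O:4]>>COC[N:1](COC)[BH2:8].[CH3:6][OH:4]`, and what happens to the barrier of that step between two kinds of calculation?

The bonds to be made are H1-O4 and H8-C6, and the bonds to be broken are H1-N1 and B8-H8. As drawn, from left to right, this step is a transfer of two hydrogens from an amine borane to a carbonyl group. Start with the amine borane, `[BH3-:8][NH+:1](COC)COC`. Its nitrogen, N1, carries four substituents: two methoxymethyl groups, the hydrogen H1 and the boron B8. As drawn, N1 bears the formal positive charge and B8 the formal negative charge, and B8 holds H8 and two further hydrogens. Each methoxymethyl group is bonded to N1 through its methylene carbon, and its oxygen links that carbon to a methyl group. Of the four hydrogens on N1 and B8, H1 and H8 are the two that leave; the other two stay on B8.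

The partner, `[CH2:6]=[O:4]`, is formaldehyde: C6 carries two hydrogens and a double bond to O4, and O4 carries nothing else. In the same step, H1 passes from N1 to O4 and H8 passes from B8 to C6. C6-O4 drops to a single bond. The products are `[BH2:8][N:1](COC)COC` and `[CH3:6][OH:4]`. In the boron compound, N1 and B8 carry no formal charge, and B8 bears two hydrogens. The other product is methanol, with H8 as the third hydrogen on C6 and the former H1 on O4.

On geometries from B3LYP-D3(BJ)/def2-SVP throughout: electronic energies in the gas phase, with barriers from the complex of the two partners. The two molecules first bind to a complex that lies 5.5 kcal/mol below them at B3LYP/def2-SVP; from the separated molecules the saddle point stands at 0.1 kcal/mol: the barriers here count from the complex, where the climb starts. Keep basis-set superposition in mind: with a double-zeta basis, partners that sit close use each other's basis functions, so the complex and the saddle point both come out a few kcal/mol too low relative to the separated molecules. From B3LYP/def2-SVP to B3LYP-D3(BJ)/def2-SVP this step's barrier goes from 5.6 kcal/mol to 4.8 kcal/mol: by -0.8 kcal/mol. Among the 155 steps of its class computed alike the median move is -1.3 kcal/mol; between -2.3 kcal/mol and -0.7 kcal/mol lie eight of ten: this step lies inside that span. What to allow for on a next step of this class computed alike: 1.0 kcal/mol around the barrier at B3LYP/def2-SVP with the class's median added, as in eight of ten or more of these steps. For this step the sum is 4.3 kcal/mol and the barrier at B3LYP-D3(BJ)/def2-SVP 4.8 kcal/mol: 0.5 kcal/mol apart, within the allowance; taken as it is, the barrier at B3LYP/def2-SVP misses that at B3LYP-D3(BJ)/def2-SVP by 0.8 kcal/mol; this step is itself among the 155 steps counted.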